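`C[N+:4](=[CH2:1])[C-:7](C(F)(F)F)[C:6](C1CCC1)=[O:2]`

The reacting atoms carry few groups, and all of them can be read off the structures as drawn. N4 bears a methyl group and is doubly bonded to the methylene carbon C1. N4 is also bonded to C7, which carries the trifluoromethyl group and is attached to the carbonyl carbon C6. C6 holds a cyclobutyl group and the oxygen O2. The step as drawn is `C[N+:4](=[CH2:1])[C-:7](C(F)(F)F)[C:6](C1CCC1)=[O:2]>>C[N:4]1[CH2:1][O:2][C:6](C2CCC2)=[C:7]1C(F)(F)F`. As drawn, from left to right, this step is a ring closure of an acyl azomethine ylide to a 4-oxazoline.

The reactant has a formal positive charge on N4 and a formal negative charge on C7, while the product carries no formal charge. The new bond is C1-O2, and it closes a ring of five atoms. N4-C1 drops to a single bond, C6-O2 drops to a single bond, and C7-C6 rises to a double bond. The methyl, trifluoromethyl and cyclobutyl groups stay on N4, C7 and C6 in the product.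

The saddle point of this step and the minima on both sides were optimised at B3LYP-D3(BJ)/def2-SVP, and every other level discussed here is a single point on those geometries. How high is the barrier to forming C1-O2, and by how much does that number differ from one level to another? What is shown concerns this one saddle point and these three levels alone. Energies are given in electronic energy at B3LYP-D3(BJ)/def2-SVP in the gas phase and a barrier is counted from the reactant at its lowest located minimum, unless something else is named. Going from B3LYP-D3(BJ)/def2-SVP to ωB97M-V/def2-TZVP//B3LYP-D3(BJ)/def2-SVP, in electronic energy in the gas phase, lowers the barrier, counted from the reactant at its lowest located minimum, by 2.3 kcal/mol. For the remaining level, going from B3LYP-D3(BJ)/def2-SVP to ωB97X-D/def2-TZVP//B3LYP-D3(BJ)/def2-SVP, in electronic energy in the gas phase, lowers the barrier, counted from the reactant at its lowest located minimum, by 2.1 kcal/mol.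

What, then, are the barriers themselves? With the saddle point and the minima on both sides kept as optimised at B3LYP-D3(BJ)/def2-SVP, the barrier in electronic energy above the reactant at its lowest located minimum in the gas phase comes to 4.1 kcal/mol at B3LYP-D3(BJ)/def2-SVP, 1.8 kcal/mol at ωB97M-V/def2-TZVP and 2.0 kcal/mol at ωB97X-D/def2-TZVP.

The energy difference between the ylide and the ring remains to be stated. For the closure as a whole, the calculation arrives at a -10.6 kcal/mol reaction energy at B3LYP-D3(BJ)/def2-SVP in the gas phase, in electronic energy, between the reactant and the product, each at its lowest located minimum. The first set of single points on the same minima gives a -17.5 kcal/mol reaction energy at ωB97M-V/def2-TZVP//B3LYP-D3(BJ)/def2-SVP in the gas phase, in electronic energy, between the reactant and the product, each at its lowest located minimum. The second set comes to a -16.8 kcal/mol reaction energy at ωB97X-D/def2-TZVP//B3LYP-D3(BJ)/def2-SVP in the gas phase, in electronic energy, between the reactant and the product, each at its lowest located minimum.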